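What could the forecaster see, and what could it not? It had the drawn step and the list of changing bonds, and it had no number of any kind. The step is this: `c1(=O)c(C#N)c(c2cc(Cl)ccc2o1)/C=C/c1cccc[c:7]1[CH:5]=[CH2:3].F[C:9](F)F>>Clc1cc2c(c(C#N)c(=O)oc2cc1)/C=C/c1[c:7](cccc1)[CH:5][CH2:3][C:9](F)(F)F`. The change drawn is an attack of a carbon radical on the methylene end of a vinyl arene. In the drawing, C3 is the methylene end of the vinyl group, C5 is its inner carbon, and C7 is the ring carbon bearing that group. C3-C9 forms and C3-C5 turns into a single bond. The unpaired electron is drawn on C9 in the trifluoromethyl radical and on C5 in the product. What can such a drawing not tell? It gives neither the distance between C3 and C9 in the transition state nor the height of that point.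

The forecaster reasoned that a weak pi bond was being traded for a strong carbon-carbon sigma bond, and it expected a strongly exothermic step. The forecaster judged the radical highly reactive and electrophilic, and it expected a good polar match with the methylene end. The forecaster thought the remote cyano-substituted lactone ring should have a small effect on the barrier. From this the forecaster concluded that the transition state should be very early, with the forming bond long. The forecaster pictured the radical bound against the pi system by weak attraction, and it judged that this binding would largely set the barrier.

Two quantities have to be checked: the length of the forming bond and the height of the barrier. For all that comes now, gas-phase electronic energy is meant, measured from the complex of the two partners. Energies and structures were taken from OrbMol v2, a neural network potential.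

How far apart do the two carbons stand at the saddle point? The transition state has C3-C9 of length 2.51 Å in the transition state. The forecast of 2.35 Å for C3-C9 proved 0.16 Å too short. The product, for comparison, has a C3-C9 separation of 1.51 Å at the path's end.

What has to be known about the vinyl bond? The calculation shows a C3-C5 length of 1.33 Å at the path's reactant end, a C3-C5 distance of 1.34 Å in the transition structure and a C3-C5 distance of 1.49 Å at the path's end. And the bond from C5 into the ring? Here the optimised structures show C5-C7 of length 1.48 Å at the path's reactant end, a C5-C7 distance of 1.47 Å at the saddle point and a C5-C7 distance of 1.40 Å at the product end of the path.

What energy goes with the whole step? The two sides differ by a -44.1 kcal/mol reaction energy, between the path's two minima.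

That leaves the height of the saddle point. The calculation arrives at a 1.5 kcal/mol barrier. The blind guess of 3.0 kcal/mol for the barrier came out 1.5 kcal/mol too high. The start is one located arrangement of the partners, in one conformer, which need not be the lowest. The potential was built to copy ωB97M-V in def2-TZVPD.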